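`O=[C:4]1[CH:9]=[C:8](c2ccoc2)[C@@H:6]1F`

Start with what sits around the atoms that react. In the drawn reactant, C4 carries the carbonyl oxygen and is bonded to C6 and to C9. C6 carries a fluorine and one hydrogen, and it is also bonded to C8. C8 carries the furan ring and stands in a double bond to C9, which has one hydrogen. These carbons make up the ring of the reactant. That ring has four members. The furan ring looks the same on both sides of the arrow.

Now put the two sides next to each other: `O=[C:4]1[CH:9]=[C:8](c2ccoc2)[C@@H:6]1F>>O=[C:4]=[CH:9]/[C:8](c1ccoc1)=[CH:6]\F`. The step drawn here, read from left to right, is an electrocyclic ring opening of a cyclobutenone to a vinylketene.

Compare the two sides and you can name the changes yourself. C4-C6 breaks. C4-C9 rises to a double bond. C8-C6 rises to a double bond as well, and C9-C8 drops to a single bond. On the right, C4 is the central carbon of the ketene unit, with double bonds to oxygen and to C9, and C6 carries its fluorine on a double bond to C8.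

What would you foresee from the structures alone? The forecaster reasoned that nothing has to be transferred between fragments. It concluded that a single concerted motion with one transition state should carry the step, and that the path should run as one smooth stage. The forecaster expected the furan ring to help, since it would end up conjugated with the new open-chain pi system. It reasoned that the fluorine lone pairs should donate into the antibonding orbital of the stretching bond and make the stretch cheaper. Both helpers should keep the barrier down. The forecaster pictured the ketene as a high-energy unit and expected a step close to thermoneutral. It reasoned that C4-C6 must stretch a long way before conjugation is established. A transition state about midway along should follow from these two points.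

Now walk along the path, and keep your eye on C4-C6, the bond that breaks. One convention comes first: unless something else is named, an energy here is an electronic energy at B3LYP-D3(BJ)/def2-SVP in the gas phase, and a barrier is counted from the minimum at the reactant end of the path. For the bonds, the bond orders are of Wiberg's kind, in the IAO basis.

Where does C4-C6 stand near the start of the stretch in which the bonds change? 2% into the stretch of the path in which the bonds change, the electronic energy at B3LYP-D3(BJ)/def2-SVP in the gas phase stands at 13.5 kcal/mol above the minimum at the reactant end of the path; C4-C6 is 1.67 Å long (bond order 0.84).

Now go on along the stretch and ask the same things of C4-C6: how long is it, what is its bond order, and how high does the energy stand? 49% into that stretch the energy stands at 33.3 kcal/mol; C4-C6 is 2.07 Å long (bond order 0.47). The point at 49% of that stretch is not the path's end: its energy stands 35.3 kcal/mol above the minimum at the product end of the path. The calculation gives a reaction energy in electronic energy between the minima at the two ends of the path at B3LYP-D3(BJ)/def2-SVP in the gas phase that comes to -2.0 kcal/mol.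

And where on this stretch does the transition state lie? The transition state comes at 55% of the stretch of the path in which the bonds change. How high is it? The climb to it comes out as a barrier of 33.7 kcal/mol in electronic energy above the minimum at the reactant end of the path at B3LYP-D3(BJ)/def2-SVP in the gas phase. Beside it stands a barrier of 36.9 kcal/mol in electronic energy above the minimum at the reactant end of the path at ωB97M-V/def2-TZVP//B3LYP-D3(BJ)/def2-SVP in the gas phase.

Now go back to the forecast, item by item. On the height: the blind forecast of 27.0 kcal/mol for the barrier in electronic energy above the minimum at the reactant end of the path at B3LYP-D3(BJ)/def2-SVP in the gas phase came out 6.7 kcal/mol too low. As for the place of the saddle point, the blind forecast that the transition state would be central holds: judged by how far the bond changes have come, the transition state is central. The forecast that the path would run in one stage holds: the path runs in one stage.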